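Look at this step, class: `C=[C:5]([O:7]N)/[C:2](C)=[C:6](/C)N>>C=[C:5]=[C:2](C)[C:6](C)(N)[O:7]N`. The forecaster thought of it as a concerted shift of the aminooxy group along a three-carbon unit. Now read the drawing with your own eyes. O7 sits on C5 and carries the nitrogen of the aminooxy group, C2 carries a methyl group, and C6 carries a methyl group and an amino group. C5-O7 breaks and C6-O7 forms, while C2-C6 drops to a single bond and C5-C2 rises to a double bond. C5 ends up as the central carbon of an allene.

What should such a shift cost? The forecaster reasoned that it should be intrinsically difficult. The forecaster argued that the oxygen would have to bridge both ends of the short span at once with poor overlap. Could the substituents help? The forecaster expected the amino group on C6 to push electron density into the allyl unit, and it expected that push to help the new carbon-oxygen bond form. It reasoned too that the aminooxy group would be a reasonable leaving group. The forecaster pictured partial oxyanion character on O7 and an allyl cation stabilised by the nitrogen on C6. The forecaster judged that this ionic character would lower the barrier somewhat. And the energy of the whole step? The forecaster expected it to be clearly uphill, since a conjugated system would be given up for an allene and for a carbon bearing both an amine and an aminooxy group. The forecaster reasoned that an uphill step should have a transition state resembling its product. The forecaster concluded that the transition state would be late. It expected the breaking bond to be longer than the forming one. The forecaster expected a barrier in the range of uphill shifts of this disfavoured kind.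

Now you open the calculation, and one convention comes with it: energies are given in electronic energy at M06-2X/def2-TZVP//B3LYP-D3(BJ)/def2-SVP in the gas phase, unless something else is named, and a barrier is counted from the minimum at the reactant end of the path. The calculation assigns the step a 10.8 kcal/mol reaction energy in electronic energy between the minima at the two ends of the path at M06-2X/def2-TZVP//B3LYP-D3(BJ)/def2-SVP in the gas phase. And how high is the climb? Keeping the structures of the saddle point and of the minima on both sides as B3LYP-D3(BJ)/def2-SVP gave them, the barrier in electronic energy above the minimum at the reactant end of the path in the gas phase is 55.7 kcal/mol at B3LYP-D3(BJ)/def2-SVP, 56.6 kcal/mol at ωB97M-V/def2-TZVP and 60.8 kcal/mol at M06-2X/def2-TZVP. The blind forecast of 42.0 kcal/mol for the barrier in electronic energy above the minimum at the reactant end of the path at M06-2X/def2-TZVP//B3LYP-D3(BJ)/def2-SVP in the gas phase was 18.8 kcal/mol too low.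

Turn next to the two carbon-oxygen distances, beginning with the forming bond. You find C6-O7 at 1.45 Å at the product end of the path and C6-O7 at 1.96 Å at the transition state. The forecast of 1.95 Å for C6-O7 was 0.01 Å too short, which counts as a hit. For the breaking bond, the optimised structures have C5-O7 at 1.39 Å at the reactant end of the path and C5-O7 at 1.76 Å at the transition state. As for that distance, the forecast of 2.20 Å for C5-O7 was 0.44 Å too long. Side by side, C5-O7 at the transition state, 1.76 Å, is shorter than C6-O7, 1.96 Å.

What about the motion across the barrier? The path runs in one stage, and the saddle point has a single imaginary frequency of 489i cm-1. In that motion, of the stretching of the two forming and breaking bonds in the imaginary mode, C5-O7 makes up 79%.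

Now the bond orders: bond orders are Wiberg bond orders in the IAO basis and charges are IAO charges, at B3LYP-D3(BJ)/def2-SVP. For the two carbon-oxygen contacts you read a C6-O7 bond order of 0.37 at the transition state and a C5-O7 bond order of 0.51. The carbon frame shows a C2-C6 bond order of 1.05 and a C5-C2 bond order of 1.58. How far along is that? C6-O7 has covered 42% of the way to its product bond order, and C5-O7 has covered 49% of the way to its product bond order. On average the two forming and breaking bonds stand at 46% of their change in bond order. The blind forecast that the transition state would be late does not hold: the saddle point is central.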